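The question is what barrier the calculation gives for the step `C[C:7]1=[C:1](c2ccc(F)cc2)[CH2:4][CH:3]=[CH:8][CH2:5]1>>C[c:7]1[c:1](-c2ccc(F)cc2)[cH:4][cH:3][cH:8][cH:5]1.[H][H]` in two kinds of calculation, where this step stands among its class, and what is to be allowed for on a next step of that class. In the diene `C[C:7]1=[C:1](c2ccc(F)cc2)[CH2:4][CH:3]=[CH:8][CH2:5]1`, a methyl group sits on C7 and a para-fluorophenyl group on C1, and these two carbons stand next to the reacting methylene carbons C5 and C4.

The step drawn here, read from left to right, is a loss of dihydrogen from a cyclohexa-1,4-diene to an arene.

The diene is a six-membered ring of the atoms C7, C1, C4, C3, C8 and C5. It holds two double bonds, C1-C7 and C8-C3. Between them stand the two methylene carbons: C4, joined to C1 and C3, and C5, joined to C7 and C8. C3 and C8 each bear one hydrogen and no other group. The reacting hydrogens are H4 on C4 and H5 on C5, and each of these carbons bears a further hydrogen that stays in place. C4 and C5 stand across the ring from each other, with no bond between them.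

The H4-C4 bond breaks, and the C5-H5 bond breaks. H4-H5 is the new bond, and it makes the separate molecule `[H][H]`. In the ring, C4-C1, C4-C3, C7-C5 and C5-C8, single bonds in the diene, gain double-bond character. C1-C7 and C8-C3, double bonds in the diene, drop to ring bonds of the arene. The product `C[c:7]1[cH:5][cH:8][cH:3][cH:4][c:1]1-c1ccc(F)cc1` has a new benzene ring, in which C4 and C5 each bear one hydrogen, C7 bears the methyl group and C1 bears the para-fluorophenyl group.

The geometries come from B3LYP-D3(BJ)/def2-SVP; the barriers, electronic energies in the gas phase, count from the reactant at its lowest located minimum. From B3LYP/def2-SVP to B3LYP-D3(BJ)/def2-SVP this step's barrier goes from 47.6 kcal/mol to 45.3 kcal/mol: by -2.3 kcal/mol. For that change the class's median is -2.3 kcal/mol over 73 steps computed alike; eight of ten lie between -2.5 kcal/mol and -1.8 kcal/mol; this step lies inside that span. What to allow for on a next step of this class computed alike: 0.5 kcal/mol around the barrier at B3LYP/def2-SVP with the class's median added, as in eight of ten or more of these steps. Held against this step: the sum, 45.3 kcal/mol, lies 0.0 kcal/mol from the barrier at B3LYP-D3(BJ)/def2-SVP, 45.3 kcal/mol: inside the allowance.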